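What can be read off the drawing alone? The reactant `Br/[CH:7]=[CH:4]\[CH2:5][O:1][CH:8]=[CH2:3]` carries a bromine on C7, one end of the carbon-carbon double bond C4-C7. C4 is joined to the methylene carbon C5, and C5 hangs on the ether oxygen O1. On the other side of O1 stands a vinyl group, C8 bonded to the oxygen and C3 as its terminal methylene. The product `Br[C@H:7]([CH2:3][CH:8]=[O:1])[CH:4]=[CH2:5]` keeps the bromine on C7. To get there, C3-C7 forms and O1-C5 breaks. Around them the drawn double bonds move: C8-O1 rises to a double bond, and so does C5-C4, while C3-C8 drops to a single bond, as does C4-C7. The six reacting atoms make a ring at the transition state, and its shape in the calculation is a boat.

What would somebody say who had only these drawings? The forecaster reasoned that electrons shifting around such a ring should need no intermediate, so that the path would run in a single stage. It reasoned that the boat shape should cost more than the alternative chair, and that the bromine at the carbon receiving the new bond would add to the cost. The forecaster thought the oxygen-carbon bond to be the weaker of the two and expected oxygen to take up developing negative charge, so that cleavage should come before closure. The forecaster judged the step to be near thermoneutral or moderately exothermic, so that the transition state should lie about midway.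

Each of these claims needs a number. To speak of how much of a bond is left, a measure must be fixed: by bond order is meant the Wiberg bond order in the IAO basis. To speak of heights, a convention must be fixed too: barriers are counted from the minimum at the reactant end of the path; unless something else is named they are given in electronic energy, in the gas phase, at B3LYP-D3(BJ)/def2-SVP.

Where do the two main bonds stand on the way to the top? In the calculation, at 27% of the stretch of the path in which the bonds change the electronic energy at B3LYP-D3(BJ)/def2-SVP in the gas phase is 32.8 kcal/mol above the minimum at the reactant end of the path, with C3-C7 at 2.61 Å (bond order 0.14), O1-C5 at 1.85 Å (0.57). Where is the top itself? The transition state comes at 42% of the stretch of the path in which the bonds change. On the placement of that saddle point, the blind forecast that the transition state would be central holds: judged by how far the bond changes have come, the transition state is central.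

How high is it? The path has a barrier in electronic energy above the minimum at the reactant end of the path at B3LYP-D3(BJ)/def2-SVP in the gas phase that comes to 35.5 kcal/mol. A sceptic asks at once whether another functional says the same, and the single-point answer is a barrier in electronic energy above the minimum at the reactant end of the path at ωB97M-V/def2-TZVP//B3LYP-D3(BJ)/def2-SVP in the gas phase that comes to 42.2 kcal/mol. The blind forecast of 34.0 kcal/mol for the barrier in electronic energy above the minimum at the reactant end of the path at B3LYP-D3(BJ)/def2-SVP in the gas phase came out 1.5 kcal/mol too low, which counts as a hit.

Which of the two bonds has come further at the saddle point? The bond orders settle it: at the transition state, O1-C5 is further along than C3-C7. That is one point only, and the question of sequence concerns the whole path. For the breaking bond, O1-C5 is half changed at 33% of the stretch of the path in which the bonds change; for the forming one, C3-C7 is half changed at 58% of that stretch. As to the sequence, the blind forecast that O1-C5 would change before C3-C7 along the path holds: along the path C3-C7 lags behind O1-C5.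

Does a gap between the two midpoints mean two separate events? Regarding the shape of the path, the forecast that the path would run in one stage holds: along the path the bonds change in one stage.

It remains to look at the product end, at what is left of the ether link and what the new carbon-carbon bond has become: at 100% of the stretch of the path in which the bonds change the electronic energy at B3LYP-D3(BJ)/def2-SVP in the gas phase is 2.7 kcal/mol above the minimum at the reactant end of the path, with C3-C7 at 1.67 Å (bond order 0.93), O1-C5 at 2.47 Å (0.02).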